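Which bonds have to be made and broken in `CC(=O)[C:2]#[N+:3][O-:7].C/[N:9]=[CH:5]/CC(F)(F)F>>CC(=O)[C:2]1=[N:3][O:7][C@@H:5](CC(F)(F)F)[N:9]1C`? As drawn, from left to right, this step is a 1,3-dipolar cycloaddition of a nitrile oxide to an imine. Two bonds have to be made, C2-N9 and O7-C5, and you can read both straight off the labels. None is broken outright: every atom of both molecules reappears in the product. C2-N3 is a triple bond on the left and a double bond on the right, and N9-C5 drops to a single bond.

What is the left-hand molecule? The nitrile oxide offers a chain of three reacting atoms: C2, N3 and O7, in that order. N3 carries the formal positive charge and O7 the formal negative charge. C2 has one substituent, an acetyl group, joined through its carbonyl carbon, and the bonds of that group stay as drawn.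

And the partner? The imine brings two reacting atoms, N9 and C5, joined by its double bond. N9 bears a methyl group. C5 bears one hydrogen and a methylene group, and that methylene carries a trifluoromethyl group. This molecule has no formal charges.

How do the ends pair up? C2 meets N9, and O7 meets C5. At the saddle point the reacting atoms form a ring of five atoms.

What is new on the right? The product has a five-membered ring, running C2, N3, O7, C5, N9, and it carries no formal charge. C2 keeps its acetyl group, N9 keeps its methyl group and now links two ring carbons, and C5 now bears O7 and N9 beside its hydrogen and side chain, drawn with a defined configuration.

Gas phase, electronic energies, barriers from the separated molecules; the geometries come from B3LYP-D3(BJ)/def2-SVP. From B3LYP-D3(BJ)/def2-SVP to B3LYP-D3(BJ)/def2-TZVP this step's barrier goes from 4.2 kcal/mol to 8.3 kcal/mol: by +4.1 kcal/mol. Among the 50 steps of its class computed alike the median move is +3.1 kcal/mol; between +2.0 kcal/mol and +4.2 kcal/mol lie eight of ten: this step lies inside that span. In eight of ten or more of these steps the class's median, added to the barrier at B3LYP-D3(BJ)/def2-SVP, gave the barrier at B3LYP-D3(BJ)/def2-TZVP to within 1.1 kcal/mol: on a next step of the class computed alike allow for that much. This step's own sum, 7.3 kcal/mol, misses its barrier at B3LYP-D3(BJ)/def2-TZVP by 1.0 kcal/mol: within the allowance; without the median added the miss is 4.1 kcal/mol; this step is one of the 50 steps counted.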